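`[CH2:2]=[S+:5][O-:9].C[C:6](C)=[CH:4]C=O`

Notes to self, ring of reacting atoms: at the transition state C2, S5, O9, C4 and C6 form a ring of five atoms, in the step drawn as `[CH2:2]=[S+:5][O-:9].C[C:6](C)=[CH:4]C=O>>C[C:6]1(C)[CH2:2][S:5][O:9][C@@H:4]1C=O`.

The step drawn here, read from left to right, is a 1,3-dipolar cycloaddition of a sulfine (a thiocarbonyl oxide) to an alkene.

The sulfine `[CH2:2]=[S+:5][O-:9]` has the methylene carbon C2 double-bonded to S5, which carries the formal positive charge, and O9 on sulfur carries the formal negative charge. The alkene `C[C:6](C)=[CH:4]C=O` has its double bond between C6 and C4. C6 bears two methyl groups; C4 bears one hydrogen and the formyl group.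

Two bonds form: C2-C6 joins the methylene end to the dimethyl carbon, and O9-C4 joins the oxygen to the formyl-bearing carbon. C2-S5 drops to a single bond, and C6-C4 drops to a single bond. The product `C[C:6]1(C)[CH2:2][S:5][O:9][C@@H:4]1C=O` is a neutral five-membered ring with sulfur and oxygen as neighbours, and C4 is now a stereocentre bearing oxygen, hydrogen and the formyl group.

Both barriers count from the separated molecules, at B3LYP-D3(BJ)/def2-SVP, with geometries and harmonic frequencies of that level, as ideal gases at 298.15 K and 1 atm each; in this class two molecules meet at the saddle point. Zero-point energy, thermal enthalpy and entropy all change on the way up; the first two changes, and minus the temperature times the third, make the electronic barrier a free energy of activation. For this step the calculation gives 9.6 kcal/mol in electronic energy and 24.8 kcal/mol in free energy: its correction is +15.2 kcal/mol. Two molecules become one unit at the saddle point, so free motion turns into vibration: the entropy term alone comes to +14.2 kcal/mol. Among 491 steps of this class the correction runs from +14.0 kcal/mol to +15.8 kcal/mol in four cases of five, with +14.9 kcal/mol as its median; the step told here lies inside that range. With only the electronic barrier of a further step in hand: add 14.9 kcal/mol, keep 0.9 kcal/mol as margin; at least four of five counted steps lay inside. On this step the rule predicts 24.5 kcal/mol, the calculation finds 24.8 kcal/mol, 0.3 kcal/mol away, inside the margin. The def2-SVP basis is too small for the bonds of oxidised sulfur. B3LYP-D3(BJ)/def2-SVP puts this step's electronic barrier too low: on the same geometries ωB97M-V/def2-TZVP gives 21.2 kcal/mol.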